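Here is the step as drawn: `[CH:9]#[N+:6][O-:4].CCS(=O)(=O)[C:1]#[N:2]>>CCS(=O)(=O)[c:1]1[o:4][n:6][cH:9][n:2]1`. Partner A is `[CH:9]#[N+:6][O-:4]`, which bears O4, N6 and C9, and partner B is `CCS(=O)(=O)[C:1]#[N:2]`, which bears C1 and N2. Start with the reacting atoms. C9 carries one hydrogen and is triply bonded to N6, which in turn holds O4. On the other molecule, C1 carries the ethylsulfonyl group directly, and N2 is the bare nitrogen of the cyano group. The step drawn here, read from left to right, is a 1,3-dipolar cycloaddition of a nitrile oxide to a nitrile.

C9-N2 forms and O4-C1 forms. The product is a ring of five atoms. The sulfonyl group stays on C1 and the hydrogen stays on C9. C9-N6 and N2-C1 are each drawn triple on the left and double on the right.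

I want to know a few things before I trust this step. Do the two new bonds start up in one go? How far along are they at the top of the path? What does it cost to get there, and which partner pays?

The bond orders are of Wiberg's kind, in the IAO basis and the charges are IAO charges, at B3LYP-D3(BJ)/def2-SVP. The saddle point has C9-N2 at 2.04 Å and O4-C1 at 2.26 Å at the transition state. The product end has C9-N2 measuring 1.38 Å at the product end of the path and O4-C1 measuring 1.34 Å. In terms of bond order, C9-N2 has covered 26% of the way to its product bond order at the transition state, and O4-C1 has covered 18% of the way to its product bond order. On average the two forming bonds stand at 22% of their change in bond order, and this is an early transition state. What about the two triple bonds at the saddle point? The structure there carries a bond order of 2.19 for C9-N6 at the transition state and a bond order of 2.62 for N2-C1. As for timing, along the path C9-N2 changes before O4-C1, and along the path the bonds change in one stage.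

Which way do electrons move on the way up? Partner A has given up 0.03 e of charge at the transition state, and partner B has taken up 0.03 e of charge at the transition state.

Now the energies: energies are given in free energy (low modes after Grimme, 1 atm) at B3LYP-D3(BJ)/def2-TZVP//B3LYP-D3(BJ)/def2-SVP in the gas phase, unless something else is named, and a barrier is counted from the separated molecules. Which partner pays for getting into shape? The electronic distortion energy of partner A at B3LYP-D3(BJ)/def2-SVP in the gas phase, 20.4 kcal/mol, is larger than that of partner B, 3.2 kcal/mol. Against that bill stands an electronic interaction energy of -16.0 kcal/mol between the two distorted partners at the transition state at B3LYP-D3(BJ)/def2-SVP in the gas phase.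

How high is the climb? The calculation gives a barrier of 23.7 kcal/mol in free energy (low modes after Grimme, 1 atm) above the separated molecules at B3LYP-D3(BJ)/def2-TZVP//B3LYP-D3(BJ)/def2-SVP in the gas phase. And where does the step end? The path finishes with a reaction energy of -35.4 kcal/mol in free energy (low modes after Grimme, 1 atm) between the separate, relaxed molecules of the two sides at B3LYP-D3(BJ)/def2-TZVP//B3LYP-D3(BJ)/def2-SVP in the gas phase.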